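`CC(=O)O/[CH:8]=[CH:2]/[CH:4]=[CH2:1].COC(=O)[CH:9]=[CH2:7]>>COC(=O)[C@H:9]1[C@@H:8](OC(C)=O)[CH:2]=[CH:4][CH2:1][CH2:7]1`

`CC(=O)O/[CH:8]=[CH:2]/[CH:4]=[CH2:1].N#C[CH:9]=[CH2:7]>>CC(=O)O[C@@H:8]1[CH:2]=[CH:4][CH2:1][CH2:7][C@@H:9]1C#N`

Read from left to right, both reactions drawn here are of one class: each is a Diels-Alder reaction.

The single change between the two structures is the group on C9: a methoxycarbonyl group in the methoxycarbonyl member, a cyano group in the cyano member. The diene in both is a four-carbon chain, C1, C4, C2, C8, with double bonds at C1-C4 and C2-C8 and an acetoxy group on C8; C1 is a bare methylene end. Its partner is methyl acrylate in the methoxycarbonyl member and acrylonitrile in the cyano member, each with a double bond at C7-C9 and with C7 as the methylene end. In both reactions C1-C7 forms and C8-C9 forms. No bond breaks outright. C1-C4 drops to a single bond, C2-C8 drops to a single bond, C7-C9 drops to a single bond, and C4-C2 rises to a double bond. The changed group sits directly on a reacting atom: C9 is the carbon that takes the new bond to C8, the carbon carrying the acetoxy group. Each product is a cyclohexene, a ring of six carbons with its one double bond at C4-C2. The acetoxy group stays on C8, and the neighbouring ring carbon C9 carries the methoxycarbonyl group in one product and the cyano group in the other.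

Electronic energy and the level B3LYP-D3(BJ)/def2-SVP apply to every barrier here; no structure is optimised anew in the solvent model: the geometries are the gas-phase ones; gaps of 1.0 kcal/mol or less are left uncalled; for either member a barrier is the height above the separated molecules.

The barriers in the gas phase are 5.5 kcal/mol for the methoxycarbonyl member and 8.8 kcal/mol for the cyano member; the methoxycarbonyl member's is the lower by 3.3 kcal/mol.

In a conductor-like polarizable continuum model of toluene one finds a barrier of 5.8 kcal/mol for the methoxycarbonyl member and of 9.4 kcal/mol for the cyano member, a gap of 3.6 kcal/mol with the methoxycarbonyl member as the lower.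

Set against the gas phase, the conductor-like model of toluene moves the methoxycarbonyl member's barrier by +0.3 kcal/mol and the cyano member's by +0.6 kcal/mol; the gap between the two, counted as the cyano member's barrier less the methoxycarbonyl member's, changes from +3.3 kcal/mol to +3.6 kcal/mol, by 0.3 kcal/mol.

Over 3,493 counted pairs, made of 3,736 reactions of this class, the median size of a barrier's move is 0.4 kcal/mol, that of a gap's move 0.2 kcal/mol; 0.5 kcal/mol or less is the move of eight gaps in ten; of the 2,041 pairs whose gap is called in the gas phase, the order in the conductor-like model of toluene is the same in 1,891, the reverse in none and too close to call in 150; this pair is among those counted.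

Turning to a further pair of the class, carry the gap over from the gas phase to the conductor-like model of toluene unchanged and allow 0.5 kcal/mol, which covers eight cases of ten; a single barrier is another matter: its median move, 0.4 kcal/mol, is at least twice the gap's, 0.2 kcal/mol; these numbers are on the change of medium alone, not on how true the continuum model is.

For this pair the gap's move is 0.3 kcal/mol: within the 0.5 kcal/mol that covers eight cases of ten; the order of the two holds, with the methoxycarbonyl member the lower in the gas phase as in the conductor-like model of toluene.

How often such an estimate holds was counted on some computed cases of the class; for further cases it may hold less often.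

The gas-phase barriers are better taken from ωB97M-V/def2-TZVP, which on the same geometries gives 13.4 kcal/mol for the methoxycarbonyl member and 16.0 kcal/mol for the cyano member.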